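The propanoyl member is drawn as `CCC(=O)[C:2]1=[CH:5][O:7][C:4]1(C)C>>CCC(=O)[C:2]([CH:5]=[O:7])=[C:4](C)C`. The acetoxy member is drawn as `CC(=O)O[C:2]1=[CH:5][O:7][C:4]1(C)C>>CC(=O)O[C:2]([CH:5]=[O:7])=[C:4](C)C`. Taken from left to right as drawn, each of the two reactions is a four-electron ring opening of a 2H-oxete.

The single change between the two structures is the group on C2: the propanoyl member carries a propanoyl group there, the acetoxy member an acetoxy group. The propanoyl group is joined to C2 through its carbonyl carbon, the acetoxy group through its single-bonded oxygen. On the left-hand side of each reaction stands a four-membered ring of three carbons and one oxygen, with one carbon-carbon double bond in it. Round the ring, C2 is double-bonded to C5, C5 is joined to O7, O7 to C4, and C4 to C2; C4 bears two methyl groups. On the right-hand side of each reaction stands an open-chain unsaturated aldehyde. In both members O7-C4 is lost. O7-C5 rises to a double bond and C2-C4 rises to a double bond. C2-C5 drops to a single bond. The varied group stands directly on C2 on each side, on an atom whose bonds change, and next to C4 and C5.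

Either member's reaction energy is a difference between the reactant and the product, each at its lowest located minimum: right-hand side less left-hand side; which member has the lower, that is the more negative, reaction energy is said only for differences above 1.0 kcal/mol; the same structures, those optimised at B3LYP-D3(BJ)/def2-SVP, are used at both levels; only the level changes; the reaction energies stay electronic and in the gas phase. At B3LYP-D3(BJ)/def2-SVP the reaction energy of the propanoyl member is -16.0 kcal/mol and that of the acetoxy member -27.5 kcal/mol, so that the acetoxy member lies 11.5 kcal/mol lower. At B3LYP-D3(BJ)/def2-TZVP the propanoyl member shows a reaction energy of -16.6 kcal/mol, the acetoxy member one of -29.7 kcal/mol; the difference comes to 13.1 kcal/mol, and the lower value belongs to the acetoxy member. The difference, the acetoxy member's reaction energy less the propanoyl member's, is itself a reaction energy: that of a formal exchange, the acetoxy member's reaction run forwards and the propanoyl member's run backwards. The propanoyl member's reaction energy shifts by -0.6 kcal/mol between B3LYP-D3(BJ)/def2-SVP and B3LYP-D3(BJ)/def2-TZVP; the acetoxy member's shifts by -2.2 kcal/mol; the difference was -11.5 kcal/mol and becomes -13.1 kcal/mol: a change of 1.6 kcal/mol. For this class the count runs over 367 pairs, which draw on 263 reactions: this change of level shifts a reaction energy by 0.9 kcal/mol and the difference within a pair by 0.6 kcal/mol, median sizes; in eight pairs out of ten the difference changes by at most 1.2 kcal/mol; for the 302 pairs that can be ranked at B3LYP-D3(BJ)/def2-SVP, the ranking at B3LYP-D3(BJ)/def2-TZVP is the same in 285, reversed in none and too close to call in 17; this pair was itself counted for the class. For one more pair from the class, no correction is applied: the difference at B3LYP-D3(BJ)/def2-SVP is taken over at B3LYP-D3(BJ)/def2-TZVP, and eight times out of ten that misses by 1.2 kcal/mol or less; the lower member stays the lower in 285 of 302 pairs that can be ranked; one reaction energy alone shifts by 0.9 kcal/mol in the median, more than the 0.6 kcal/mol of a difference but short of double; the 1.2 kcal/mol reflects how the differences scatter, not how accurate either level is. This pair's own difference changes by 1.6 kcal/mol between the two settings, outside the rule's 1.2 kcal/mol; at B3LYP-D3(BJ)/def2-SVP as at B3LYP-D3(BJ)/def2-TZVP, the lower reaction energy belongs to the acetoxy member.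

How often such an estimate holds was counted on some computed cases of the class; for further cases it may hold less often.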